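Look at the two partners before anything else, `O=c1o[cH:5][cH:7][c:4](C(F)(F)F)[cH:2]1` and `CO[C:9]#[C:8]C`. The first is a six-membered ring that holds one oxygen atom and a carbonyl group. In that ring C2 is bonded to the carbonyl carbon, and C5 is bonded to the ring oxygen. C4 is bonded to C2 and to C7, and it carries the trifluoromethyl group. On the alkyne, C9 carries the methoxy group and C8 carries the methyl group.

Here is the whole step as drawn: `O=c1o[cH:5][cH:7][c:4](C(F)(F)F)[cH:2]1.CO[C:9]#[C:8]C>>CO[C:9]1=[C:8](C)[C@@H:2]2C(=O)O[C@H:5]1[CH:7]=[C:4]2C(F)(F)F`. As drawn, from left to right, this step is a Diels-Alder reaction of a 2-pyrone with an alkyne. Two bonds form, C2-C8 and C5-C9.

What would you expect from these structures alone? The forecaster reasoned that the carbonyl group and the trifluoromethyl group would make the ring the electrophile. It reasoned that the methoxy group would make the alkyne the nucleophile, with C8 as its nucleophilic end. The forecaster mistook C2 for the better acceptor, which in such a pyrone is the diene's other end, C5, and thought that C5 would close onto a cationic C9, so it expected C2-C8 to change ahead of C5-C9. With both bonds partly formed at the saddle, the path should run in one stage. The forecaster argued that the loss of delocalization in the ring and the bending of the alkyne would cost energy, and that the matched partners would save some of that cost. It judged that the transition state would be central, with the bonds midway in their formation.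

Now for the calculation. The level is B3LYP-D3(BJ)/def2-SVP in the gas phase and the energies are given in electronic energy, unless something else is named; a barrier is counted from the complex of the two partners. Bond orders are Wiberg bond orders in the IAO basis and charges are IAO charges.

Watch C2-C8 and C5-C9 on the way up: 26% into the stretch of the path in which the bonds change, the electronic energy at B3LYP-D3(BJ)/def2-SVP in the gas phase stands at 24.9 kcal/mol above the complex of the two partners; C2-C8 is 2.51 Å long (bond order 0.16), C5-C9 is 2.24 Å long (0.22).

Where does the transition state lie? The transition state lies at 36% of the stretch of the path in which the bonds change. As to its character, the blind forecast that the transition state would be central does not hold: judged by how far the bond changes have come at the transition state, 31% on average (under 40% early, over 60% late), the transition state is early; the per cent of the stretch says where it lies on the way, which is another measure.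

How high is that saddle? The calculation arrives at a barrier of 27.4 kcal/mol in electronic energy above the complex of the two partners at ωB97M-V/def2-TZVP//B3LYP-D3(BJ)/def2-SVP in the gas phase. The path itself carries a barrier of 26.2 kcal/mol in electronic energy above the complex of the two partners at B3LYP-D3(BJ)/def2-SVP in the gas phase. The blind forecast of 24.0 kcal/mol for the barrier in electronic energy above the complex of the two partners at B3LYP-D3(BJ)/def2-SVP in the gas phase lies 2.2 kcal/mol under the calculated value.

Do C2-C8 and C5-C9 change together or one after the other? The blind forecast that C2-C8 would change before C5-C9 along the path has the numbers leaning against it: they put C5-C9 ahead, though not by enough on every measure for a firm call.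

And how many stages does the path have? The forecast that the path would run in one stage holds: the path has a single stage.

On the other side of the saddle, read C2-C8 and C5-C9 once more: 76% into the stretch of the path in which the bonds change, the electronic energy at B3LYP-D3(BJ)/def2-SVP in the gas phase stands at 0.2 kcal/mol below the complex of the two partners; C2-C8 is 2.00 Å long (bond order 0.71), C5-C9 is 1.63 Å long (0.88).

The point at 76% of that stretch is not the path's end: its energy stands 34.8 kcal/mol above the minimum at the product end of the path. The calculation finds a reaction energy of -35.0 kcal/mol in electronic energy between the minima at the two ends of the path at B3LYP-D3(BJ)/def2-SVP in the gas phase.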